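At boron, one bond has to be made and one broken in `FC(F)(F)c1ccc(/[CH:8]=[CH:7]/[CH2:6][B:1]2OCCO2)cc1>>FC(F)(F)c1ccc([C@H:8]([CH:7]=[CH2:6])[B:1]2OCCO2)cc1`: B1-C8 forms and B1-C6 breaks. The step drawn here, read from left to right, is a 1,3-borotropic shift of an allylboron compound.

The reactant `FC(F)(F)c1ccc(/[CH:8]=[CH:7]/[CH2:6][B:1]2OCCO2)cc1` is built on a chain of three carbon atoms, C6, C7 and C8, with boron at one end and a benzene ring at the other. C6 is a methylene carbon bonded to B1 and to C7. C7 carries one hydrogen and is joined to C8 by a double bond, drawn trans, with C6 on one side of it and the benzene ring on the other. C8 carries one hydrogen and the benzene ring, and that ring bears a trifluoromethyl group at the position para to C8.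

The boron-bearing ring has five members: boron, two oxygen atoms and two methylene carbons. It appears unchanged on both sides of the arrow. B1 therefore has two oxygen neighbours throughout, and its remaining bond is the one that changes partner: it goes to C6 on the left and to C8 on the right.

The product `[CH2:6]=[CH:7][C@H:8]([B:1]1OCCO1)c1ccc(C(F)(F)F)cc1` is an isomer of the reactant. Along the chain, C6-C7 rises to a double bond and C7-C8 drops to a single bond. C6 is now a methylene end, bonded to C7 alone among the heavy atoms, and it keeps its two hydrogens. C7 keeps its one hydrogen and stands between the new double bond and C8. C8 now bears four different groups: a hydrogen, B1, C7 and the benzene ring with its trifluoromethyl group. It is drawn with one defined configuration.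

Boron and the benzene ring, at opposite ends of the chain in the reactant, therefore share one carbon in the product. No bond to hydrogen changes, and the benzene ring stays on C8 throughout. What remains to be asked is how far B1-C8 and B1-C6 have come at the saddle point, and where that places this step among its class.

Energies are electronic, at B3LYP-D3(BJ)/def2-SVP in the gas phase, counted from the minimum at the reactant end of the path; how far a bond has come means the share made of its change in Wiberg bond order between the path's two ends. 41.8 kcal/mol is the barrier, +6.0 kcal/mol the reaction energy. The saddle point has B1-C8 at 1.84 Å (bond order 0.48) and B1-C6 at 1.92 Å (bond order 0.43). On the mean the two forming and breaking bonds have come 54% of their way at the saddle point; the 52 steps of its class computed alike show a median of 54%, eight of ten between 51% and 58%: this step lies inside that span. These steps split at their median reaction energy, +5.4 kcal/mol: the less uphill half has its saddle points at a median of 53%, the other half at 54%: within a point of each other: in this class the two halves do not part; this step is of the more uphill half. From class to class: of the 116 classes computed alike, the third whose median reaction energies are the most downhill (-107.7 kcal/mol to -31.9 kcal/mol) has its classes' saddle points at a median of 27%, the middle third 40%, the third at the uphill end (-6.0 kcal/mol to +37.8 kcal/mol) 51%; this step's class, at +5.4 kcal/mol, is of the last third; for related steps textbooks know this direction, the more downhill the earlier the saddle point, as the Hammond postulate. Within 4 points of the median of this step's class: there lie eight of ten or more of its steps, and so much a next step of the class has to allow for.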